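`F[B-:1](F)([CH2:8][CH:7]=[CH2:3])[N+:2](C1CCCC1)=[CH2:9]>>F[B:1](F)[N:2](C1CCCC1)[CH2:9][CH2:3][CH:7]=[CH2:8]`

`COC(=O)C[N+:2]([B-:1](F)(F)[CH2:8][CH:7]=[CH2:3])=[CH2:9]>>COC(=O)C[N:2]([B:1](F)F)[CH2:9][CH2:3][CH:7]=[CH2:8]`

Each of the two reactions drawn here, read from left to right, is a transfer of the allyl group from boron to the imine carbon within the adduct of an allylborane with an imine, over a ring of six, giving an aminoborane.

Both molecules share one core: B1 carries two fluorine atoms, an allyl chain bound through C8, and the nitrogen N2, and N2 is joined by a double bond to the methylene carbon C9. As drawn, B1 bears the negative formal charge and N2 the positive one. The allyl chain runs from C8 through C7 to the terminal methylene carbon C3, with its double bond between C7 and C3. In both reactions C3-C9 forms and C8-B1 breaks, in the same step. C3-C7 drops to a single bond, C7-C8 rises to a double bond, and N2-C9 drops to a single bond. The one group that differs stands directly on N2, an atom of the reacting ring and an end of N2-C9. In the cyclopentyl member it is a saturated carbocycle attached through a ring carbon; in the (methoxycarbonyl)methyl member it is a methylene carbon bearing a methyl ester. Each product is a neutral aminoborane: B1 keeps its two fluorine atoms and its bond to N2, and N2 carries the varied group and a four-carbon chain running through C9, C3 and C7 to a terminal methylene carbon, C8.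

Both members' barriers are counted from the reactant at its lowest located minimum; every barrier below is an electronic energy at B3LYP-D3(BJ)/def2-SVP; no lower barrier is named where the two lie within 1.0 kcal/mol; the energies in both media rest on the geometries optimised in the gas phase. Each member's transition state is a boat; the chair paths are not compared here.

For the cyclopentyl member the barrier in the gas phase is 13.8 kcal/mol, for the (methoxycarbonyl)methyl member it is 10.6 kcal/mol: the (methoxycarbonyl)methyl member has the lower barrier, by 3.2 kcal/mol.

The barriers in a conductor-like polarizable continuum model of toluene are 15.3 kcal/mol for the cyclopentyl member and 11.0 kcal/mol for the (methoxycarbonyl)methyl member: the two lie 4.3 kcal/mol apart, and the (methoxycarbonyl)methyl member has the lower barrier.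

The barriers move by +1.5 kcal/mol for the cyclopentyl member and by +0.4 kcal/mol for the (methoxycarbonyl)methyl member between the gas phase and the conductor-like model of toluene; with its sign, as the (methoxycarbonyl)methyl member's barrier less the cyclopentyl member's, the gap reads -3.2 kcal/mol and then -4.3 kcal/mol: a move of 1.1 kcal/mol.

Taking the counted pairs of the class together, 213 pairs of 158 reactions, the same change of medium moves a barrier by 1.1 kcal/mol in the median and a pair's gap by 0.3 kcal/mol, sizes without sign; eight of ten gaps move by 0.6 kcal/mol or less; of the 136 pairs with a called gap in the gas phase the order is the same in the conductor-like model of toluene for 129, the other way round for none and too close to call for 7; the class's count takes in this pair too.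

Turning to a further pair of the class, the gap in the gas phase carries over to the conductor-like model of toluene as it is, within 0.6 kcal/mol in eight cases of ten; a single barrier is another matter: its median move, 1.1 kcal/mol, is at least twice the gap's, 0.3 kcal/mol; none of these numbers says how accurate the continuum model is.

For this pair the gap's move is 1.1 kcal/mol: beyond the 0.6 kcal/mol that covers eight cases of ten; and the order stands: the lower barrier is the (methoxycarbonyl)methyl member's in the gas phase and in the conductor-like model of toluene.

How often such an estimate holds was counted on some computed cases of the class; for further cases it may hold less often.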